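`COc1cc(=O)oc(C)c1[C:5](C[C@H](C)O)=[O:3].[RuH2:4]<-1<-2(<-[C-]#[O+])<-[NH:6](CC[P]2(C(C)C)C(C)C)CC[P]1(C(C)C)C(C)C`

The discussion opens on the bonds around H4 in this step: `COc1cc(=O)oc(C)c1[C:5](C[C@H](C)O)=[O:3].[RuH2:4]<-1<-2(<-[C-]#[O+])<-[NH:6](CC[P]2(C(C)C)C(C)C)CC[P]1(C(C)C)C(C)C>>COc1cc(=O)oc(C)c1[C@H:5](C[C@H](C)O)[O-:3].[RuH+:4]<-1<-2(<-[C-]#[O+])<-[P](C(C)C)(CC[NH:6]2CC[P]1(C(C)C)C(C)C)C(C)C`. In the drawing C5-H4 forms, and Ru4-H4 breaks. A neural network potential named OrbMol v2 provided both energies and geometries. The ketone C5-O3 sits on a pyranone ring bearing methoxy and methyl groups, and C5 also carries a chain ending in a secondary alcohol. The step is the shift of a hydride from a pincer complex of ruthenium to a carbonyl group, as far as the ion pair. The ligands on Ru4 at the start include carbon monoxide and an amine pincer with two diisopropylphosphino arms. Ru4 also carries H4 and a further hydride, and N6 carries H6. An arrow in the drawing is a bond whose two electrons come from the ligand. The final drawing makes C5 a stereocentre bearing H4, O3, the ring and the chain, and it gives O3 a negative charge and Ru4 a positive one.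

The drawing leaves several matters open. Do the partners begin apart or together? At the start the two drawn molecules make up a single complex. How far has H4 travelled between its two partners? C5-H4 is 1.67 Å at the saddle, and Ru4-H4 is 1.77 Å at the transition state. At the saddle point O3-C5 comes to 1.25 Å. What does O3 meet on the way? O3···H6 is 1.85 Å at the saddle, and at the saddle point N6-H6 is 1.03 Å. How straight are the two paths of hydrogen? The angle Ru4-H4-C5 is 144° in the transition state, and at the transition state the angle N6-H6-O3 comes to 158°. What of the tie between the metal and the pincer nitrogen? Ru4-N6 is 2.18 Å at the saddle. Does H4 part fully from the metal? At the end H4 still bridges to Ru4, although the drawing gives no bond. What becomes of H6 and the charged fragments? At the end H6 is still on N6 and holds O3, and the two ions lie together as a pair. No bond lengths are given for the start and the end, as too few were checked.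

OrbMol v2 imitates ωB97M-V/def2-TZVPD, and a small network trained at that level on similar steps corrected its electronic energies. Electronic energies contain no zero-point energy, and a hydrogen moves in this step. Barriers are counted from the starting form, as gas-phase electronic energy. The path passes through a saddle point 10.8 kcal/mol above the start. Only one starting conformer and arrangement of the partners was followed. Counted from the start, the final form is 4.5 kcal/mol higher, and the final form faces a barrier of 6.3 kcal/mol for the way back. Just this step of the cycle was calculated.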